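Which bonds have to be made and broken in `C[N:7]1[C:2](=O)[CH2:6][C@:8]1(C)c1cccc(C(F)(F)F)c1>>C[N:7]=[C:2]=O.C[C:8](c1cccc(C(F)(F)F)c1)=[CH2:6]`, and what barrier does this step carry?

As drawn, from left to right, this step is a [2+2] cycloreversion of a beta-lactam to an alkene and an isocyanate.

The reactant `C[N:7]1[C:2](=O)[CH2:6][C@:8]1(C)c1cccc(C(F)(F)F)c1` is one molecule built on a four-membered ring of N7, C2, C6 and C8, in that order around the ring. N7 is the ring nitrogen and carries a methyl group. C2 is the carbonyl carbon, bonded to N7, to C6 and to an oxygen outside the ring. C6 is a methylene carbon with two hydrogens, placed between C2 and C8. C8 is a quaternary stereocentre: besides C6 and N7 it bears a methyl group and a phenyl ring with a trifluoromethyl group in the meta position. Two ring bonds that stand opposite each other break: C6-C2, between the methylene carbon and the carbonyl carbon, and C8-N7, between the quaternary carbon and the nitrogen. The other two ring bonds, C6-C8 and N7-C2, each rise to a double bond. The step gives two molecules. In `[CH2:6]=[C:8](C)c1cccc(C(F)(F)F)c1`, C6 is a methylene end doubly bonded to C8, and C8 has lost its stereocentre. In `C[N:7]=[C:2]=O`, C2 now bears two double bonds, one to N7 and one to oxygen.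

In this class one molecule passes through the saddle point; its barriers here are measured from the reactant at its lowest located minimum, at B3LYP-D3(BJ)/def2-SVP, on that level's own geometries and harmonic frequencies, the gas ideal at 1 atm, 298.15 K. To reach a free energy of activation the electronic barrier is corrected for zero-point energy, for thermal enthalpy and, through minus the temperature times its change, for entropy. This step has an electronic barrier of 46.3 kcal/mol; in free energy it stands at 44.0 kcal/mol: a correction of -2.3 kcal/mol. One molecule keeps its translation and nearly all its rotation: the entropy term alone comes to -0.2 kcal/mol. 46 of this class's steps give a median correction of -3.9 kcal/mol; their middle four fifths span -4.8 kcal/mol to -2.3 kcal/mol; the step told here lies at the upper end of that range. With only the electronic barrier of a further step in hand: take off 3.9 kcal/mol, keep 1.6 kcal/mol as margin; at least four of five counted steps lay inside. Here: 46.3 kcal/mol less 3.9 kcal/mol leaves 42.4 kcal/mol, against 44.0 kcal/mol computed: 1.6 kcal/mol apart, inside the margin.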